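Notes to self on what "the barrier" means for this ring opening. Start with the drawing, `CN(C)C(=O)[C@H:8]1[CH2:4][C:1](=O)[N:6]1C>>CN(C)C(=O)[CH:8]=[CH2:4].C[N:6]=[C:1]=O`. The reactant `CN(C)C(=O)[C@H:8]1[CH2:4][C:1](=O)[N:6]1C` is a four-membered lactam. C8 carries the dimethylamide group and one hydrogen. C4 is a plain methylene next to it. C1 is the ring carbonyl carbon, and N6 bears a methyl group. The bonds C4-C1 and C8-N6 break. In the drawn products C4-C8 rises to a double bond and N6-C1 rises to a double bond, which leaves the alkene `C=CC(=O)N(C)C` and the isocyanate `CN=C=O`. At the saddle point the dimethylamide carbonyl group is s-cis to the developing C4-C8 double bond.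

From the structures alone, the forecaster reasoned that opening a four-membered ring across both ring bonds is disfavoured by orbital symmetry, and it reasoned that this should keep the climb costly. It thought the lone pair on N6 could push toward C1 while C4-C1 stretches. The forecaster argued that the amide carbonyl on C8 should overlap with the developing double bond and take up charge at C8. Both effects were expected to ease the climb without removing the intrinsic penalty. For the energy balance, the forecaster reasoned that opening the small ring and making two conjugated fragments should push toward products. It also thought that trading two sigma bonds for two pi bonds should cost energy, so the fragmentation was expected to end above the reactant.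

Convention before any energy: what follows is electronic energy at ωB97M-V/def2-TZVP on geometries from B3LYP-D3(BJ)/def2-SVP in the gas phase wherever nothing else is named, with each barrier counted from the reactant at its lowest located minimum. For the climb to the saddle point the calculation gives a 59.7 kcal/mol barrier in electronic energy above the reactant at its lowest located minimum at ωB97M-V/def2-TZVP//B3LYP-D3(BJ)/def2-SVP in the gas phase. On that height, the blind forecast of 42.0 kcal/mol for the barrier in electronic energy above the reactant at its lowest located minimum at ωB97M-V/def2-TZVP//B3LYP-D3(BJ)/def2-SVP in the gas phase was 17.7 kcal/mol too low. The other side of the step comes out as a reaction energy of 19.6 kcal/mol in electronic energy between the separate, relaxed molecules of the two sides at ωB97M-V/def2-TZVP//B3LYP-D3(BJ)/def2-SVP in the gas phase. The blind forecast of 8.0 kcal/mol for the reaction energy in electronic energy between the separate, relaxed molecules of the two sides at ωB97M-V/def2-TZVP//B3LYP-D3(BJ)/def2-SVP in the gas phase was 11.6 kcal/mol too low.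

Now the starting point of the count. Following the path back from the saddle point ends in a minimum of its own, and counting from there yields a 57.6 kcal/mol barrier in electronic energy above the minimum at the reactant end of the path at ωB97M-V/def2-TZVP//B3LYP-D3(BJ)/def2-SVP in the gas phase.

Next the level, same geometries throughout: keeping the structures of the saddle point and of the minima on both sides as B3LYP-D3(BJ)/def2-SVP gave them, the barrier in electronic energy above the reactant at its lowest located minimum in the gas phase is 55.6 kcal/mol at B3LYP-D3(BJ)/def2-SVP, 60.0 kcal/mol at M06-2X/def2-TZVP, 63.0 kcal/mol at PBE0-D3(BJ)/def2-SVP, 65.8 kcal/mol at ωB97X-D/def2-SVP and 59.7 kcal/mol at ωB97M-V/def2-TZVP. As shifts against the geometry's own level, set against B3LYP-D3(BJ)/def2-SVP, M06-2X/def2-TZVP//B3LYP-D3(BJ)/def2-SVP raises the barrier, counted from the reactant at its lowest located minimum, by 4.4 kcal/mol, both in electronic energy in the gas phase. Likewise, set against B3LYP-D3(BJ)/def2-SVP, PBE0-D3(BJ)/def2-SVP//B3LYP-D3(BJ)/def2-SVP raises the barrier, counted from the reactant at its lowest located minimum, by 7.4 kcal/mol, both in electronic energy in the gas phase, and set against B3LYP-D3(BJ)/def2-SVP, ωB97X-D/def2-SVP//B3LYP-D3(BJ)/def2-SVP raises the barrier, counted from the reactant at its lowest located minimum, by 10.2 kcal/mol, both in electronic energy in the gas phase.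

Medium comes at the end. For acetonitrile, going from the gas phase to a conductor-like polarizable continuum model of acetonitrile at B3LYP-D3(BJ)/def2-SVP, in electronic energy, raises the barrier, counted from the reactant at its lowest located minimum, by 2.1 kcal/mol, and going from the gas phase to the SMD (solvation model based on density) continuum model of acetonitrile at B3LYP-D3(BJ)/def2-SVP, in electronic energy, raises the barrier, counted from the reactant at its lowest located minimum, by 1.8 kcal/mol. For toluene, going from the gas phase to a conductor-like polarizable continuum model of toluene at B3LYP-D3(BJ)/def2-SVP, in electronic energy, raises the barrier, counted from the reactant at its lowest located minimum, by 1.2 kcal/mol, and going from the gas phase to the SMD (solvation model based on density) continuum model of toluene at B3LYP-D3(BJ)/def2-SVP, in electronic energy, raises the barrier, counted from the reactant at its lowest located minimum, by 1.1 kcal/mol.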